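`N#C[C:2]1=[CH:5][CH:1]=[CH:7]C1.CC[CH:8]=[S:9]`

Start with the ring of six reacting atoms in which the bonds change: C7, C1, C5, C2, S9 and C8. Here is the step as drawn, and I want you to read it from left to right: `N#C[C:2]1=[CH:5][CH:1]=[CH:7]C1.CC[CH:8]=[S:9]>>CC[C@@H:8]1[C@@H:7]2C[C@@:2](C#N)([CH:5]=[CH:1]2)[S:9]1`. As drawn, from left to right, this step is a hetero-Diels-Alder reaction of a diene with a thiocarbonyl compound.

What do you see on the left? You have the diene `N#C[C:2]1=[CH:5][CH:1]=[CH:7]C1`, with the cyano group on C2, and the thiocarbonyl compound `CC[CH:8]=[S:9]`, with the ethyl group on C8. Which bonds are new? C7-C8 forms and C2-S9 forms. What becomes of the old double bonds? C8-S9 drops to a single bond, C5-C2 drops to a single bond and C7-C1 drops to a single bond, while C1-C5 rises to a double bond. The transition state is exo, with the ethyl group as the reference.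

Now ask what is open. How high is the barrier? What happens to that number at other levels of theory on the same structures? What does a continuum medium do to it? And where does the step end? The barrier of one saddle point can be quoted as several numbers, all of them correct, so you must say which one you mean. For this lecture, energies are given in electronic energy at ωB97M-V/def2-TZVP//B3LYP-D3(BJ)/def2-SVP in the gas phase and a barrier is counted from the separated molecules, unless something else is named.

How high, then? This saddle point has a barrier that comes to 9.7 kcal/mol above the separated molecules, in electronic energy at ωB97M-V/def2-TZVP//B3LYP-D3(BJ)/def2-SVP in the gas phase.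

Now keep the structures and change the level of theory. Side by side, level after level on the same structures (the saddle point and the minima on both sides, from B3LYP-D3(BJ)/def2-SVP), the barrier in electronic energy above the separated molecules in the gas phase reads 4.0 kcal/mol at B3LYP-D3(BJ)/def2-SVP, 7.6 kcal/mol at B3LYP-D3(BJ)/def2-TZVP, 9.2 kcal/mol at M06-2X/def2-TZVP and 9.7 kcal/mol at ωB97M-V/def2-TZVP. How far does each level stand from the one that made the geometries? In electronic energy in the gas phase, the change from B3LYP-D3(BJ)/def2-SVP to B3LYP-D3(BJ)/def2-TZVP//B3LYP-D3(BJ)/def2-SVP raises the barrier, counted from the separated molecules, by 3.6 kcal/mol. Take the next comparison in the same way: in electronic energy in the gas phase, the change from B3LYP-D3(BJ)/def2-SVP to M06-2X/def2-TZVP//B3LYP-D3(BJ)/def2-SVP raises the barrier, counted from the separated molecules, by 5.2 kcal/mol.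

What about the medium, the last thing you vary here? Start with one solvent and its two continuum models. At B3LYP-D3(BJ)/def2-SVP, in electronic energy, a conductor-like polarizable continuum model of acetonitrile in place of the gas phase moves the barrier, counted from the separated molecules, by 0.3 kcal/mol: the two values count as about the same. Next, at B3LYP-D3(BJ)/def2-SVP, in electronic energy, the SMD (solvation model based on density) continuum model of acetonitrile in place of the gas phase raises the barrier, counted from the separated molecules, by 1.2 kcal/mol. Now the second solvent, again with two models. At B3LYP-D3(BJ)/def2-SVP, in electronic energy, a conductor-like polarizable continuum model of toluene in place of the gas phase moves the barrier, counted from the separated molecules, by 0.3 kcal/mol: the two values count as about the same. Next, at B3LYP-D3(BJ)/def2-SVP, in electronic energy, the SMD (solvation model based on density) continuum model of toluene in place of the gas phase raises the barrier, counted from the separated molecules, by 1.8 kcal/mol.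

Where does the step lead, then? The step has a reaction energy that comes to -18.3 kcal/mol between the minima at the two ends of the path, in electronic energy at B3LYP-D3(BJ)/def2-SVP in the gas phase. The calculation finds a reaction energy that comes to -24.3 kcal/mol between the minima at the two ends of the path, in electronic energy at ωB97M-V/def2-TZVP//B3LYP-D3(BJ)/def2-SVP in the gas phase.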